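The question is how the step `Clc1ccccc1-c1cccc([C:5]2=[CH:8][C:9](=[O:1])[C:6](=[O:4])[O:2]2)c1>>Clc1ccccc1-c1cccc([C:5]([CH:8]=[C:9]=[O:1])=[O:2])c1.[C-:6]#[O+:4]` runs from the reactant end of its path to the product end.

At the reactant end stands `Clc1ccccc1-c1cccc([C:5]2=[CH:8][C:9](=[O:1])[C:6](=[O:4])[O:2]2)c1`, a five-membered ring of O2, C5, C8, C9 and C6. C5 and C8 share the carbon-carbon double bond of the ring, and C8 carries one hydrogen. C9 bears O1 as a carbonyl oxygen and C6 bears O4 in the same way. C6 is also bonded to O2, the ring oxygen, and C6 therefore stands between C9 and O2. C5 carries the aryl group: a benzene ring that bears, in a meta position, a second benzene ring with a chlorine on the carbon next to the link between the two rings. None of the atoms of these two rings carries a label in the reaction.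

The step drawn here, read from left to right, is a loss of carbon monoxide from a furan-2,3-dione to an alpha-oxoketene.

The right-hand side of the drawing holds `[O:1]=[C:9]=[CH:8][C:5](=[O:2])c1cccc(-c2ccccc2Cl)c1` and `[C-:6]#[O+:4]`. Reading the two sides against each other, two bonds break, O2-C6 and C6-C9, and both end at C6, so C6 leaves with O4 as `[C-]#[O+]`. In the open chain that stays, O2-C5 rises to a double bond, C8-C5 drops to a single bond and C9-C8 rises to a double bond. O1 stays on C9, and the aryl group stays on C5.

By bond order is meant the Wiberg bond order in the IAO basis, by charge the IAO charge. Energies are given in electronic energy at B3LYP-D3(BJ)/def2-SVP in the gas phase, unless something else is named, and a barrier is counted from the minimum at the reactant end of the path.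

The atom to watch is C6, with its bonds O2-C6 and C6-C9. 26% into the stretch of the path in which the bonds change, the electronic energy at B3LYP-D3(BJ)/def2-SVP in the gas phase stands at 22.3 kcal/mol above the minimum at the reactant end of the path; O2-C6 is 1.82 Å long (bond order 0.50), C6-C9 is 1.80 Å long (0.66).

Where does the transition state that breaks O2-C6 and C6-C9 lie? The transition state lies at 48% of the stretch of the path in which the bonds change, and judged by how far the bond changes have come, the transition state is late.

How high is the transition state at C6? The calculation finds a 28.2 kcal/mol barrier in electronic energy above the minimum at the reactant end of the path at B3LYP-D3(BJ)/def2-SVP in the gas phase. Beside it stands a 28.0 kcal/mol barrier in electronic energy above the minimum at the reactant end of the path at ωB97M-V/def2-TZVP//B3LYP-D3(BJ)/def2-SVP in the gas phase.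

Do O2-C6 and C6-C9 change together or one after the other? Along the path C6-C9 lags behind O2-C6. In numbers, O2-C6 is half changed at 27% of the stretch of the path in which the bonds change, and C6-C9 is half changed at 43% of that stretch.

C6 is the atom to look at once again, with its bonds to O2 and to C9. 77% into the stretch of the path in which the bonds change, the electronic energy at B3LYP-D3(BJ)/def2-SVP in the gas phase stands at 25.4 kcal/mol above the minimum at the reactant end of the path; O2-C6 is 2.31 Å long (bond order 0.12), C6-C9 is 2.45 Å long (0.11).

The point at 77% of that stretch is not the path's end: its energy stands 6.5 kcal/mol above the minimum at the product end of the path. The step carries a reaction energy in electronic energy between the minima at the two ends of the path at B3LYP-D3(BJ)/def2-SVP in the gas phase that comes to 18.9 kcal/mol.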